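`COC/[C:8]([CH:3]=[O:4])=[C:9](\C)[CH3:6]`

H6-O4 has to be made and H6-C6 has to be broken in `COC/[C:8]([CH:3]=[O:4])=[C:9](\C)[CH3:6]>>COC/[C:8](=[CH:3]/[OH:4])[C:9](C)=[CH2:6]`. As drawn, from left to right, this step is a [1,5] sigmatropic shift of hydrogen from a methyl group, cis to the carbonyl group, to the oxygen of an enone or enal, giving a dienol.

On the left stands an enal: C3 is the aldehyde carbon, double-bonded to O4 and attached to C8, and C8 is joined to C9 by a carbon-carbon double bond. C6 is one of the two methyl carbons on C9, and H6 is one of its three hydrogens. On the right stands the dienol: O4 carries the former H6 as a hydroxyl group on C3, and C6, with two hydrogens left, is a methylene end. C3-O4 drops to a single bond, and C9-C8 drops to a single bond. C8-C3 rises to a double bond, and C6-C9 rises to a double bond. At the reacting carbons, C8 carries a methoxymethyl group, C9 a second methyl group, and C3 its own hydrogen.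

The level is B3LYP-D3(BJ)/def2-SVP in the gas phase, for geometries and harmonic frequencies too; throughout this class one molecule becomes another; for both reaction energies the reactant side's energy is taken off the product side's: a difference between the reactant and the product, each at its lowest located minimum; each species counts as an ideal gas at 1 atm, 298.15 K. This step's reaction energy is 9.9 kcal/mol in electronic energy and 11.0 kcal/mol in free energy: a correction of +1.1 kcal/mol. +0.8 kcal/mol is the entropy term by itself: with the count of molecules unchanged, translation carries over and rotation nearly so; the remaining +0.3 kcal/mol of the correction comes from zero-point energy and thermal enthalpy. Taking every class together, over 14,077 computed steps in which one molecule becomes another, none larger than 26 non-hydrogen atoms, the corrections centre on a median of 0.0 kcal/mol, with four in five between -1.7 kcal/mol and +2.8 kcal/mol; for any such step of a class not counted here the electronic reaction energy stands as the estimate; margin 2.8 kcal/mol. The 153 steps counted for this class have their median correction at +1.3 kcal/mol, and four in five of the corrections lie between +0.9 kcal/mol and +1.9 kcal/mol; this step lies inside that range. For a further step of the class: add 1.3 kcal/mol to its electronic reaction energy to obtain the one in free energy; margin 0.6 kcal/mol, as far as that range reaches from the median; both margins are on the correction between the two kinds of energy, neither on the level's own error. Worked on this step, the rule by the count of molecules keeps 9.9 kcal/mol; computed: 11.0 kcal/mol; 1.1 kcal/mol apart, inside the count's margin of 2.8 kcal/mol. The class's rule on this step: 9.9 kcal/mol plus 1.3 kcal/mol gives 11.2 kcal/mol, 0.2 kcal/mol from the computed 11.0 kcal/mol, inside the class's margin of 0.6 kcal/mol; here the class's rule comes nearer.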